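On seeing `N[O:7][C@@H:2]1N[NH:5][C@@H:8]1O>>N[O:7][C@@H:8](O)[CH:2]1N[NH:5]1`, the forecaster thought of a double swap across the carbon-carbon bond that joins C2 and C8.

Reading the drawing slowly, for my own later use. O7 carries the amino group and sits on C2. The hydroxyl group sits on C8. C2, C8, N5 and the other ring nitrogen make up a four-membered ring, with N5 on C8 and the other nitrogen on C2. In the product N5 is bonded to C2, and O7 is bonded to C8. C2-O7 breaks, C8-N5 breaks, C2-N5 forms, C8-O7 forms. So the four-membered ring contracts to a three-membered ring of C2 and the two nitrogens, and C8 stands outside that ring with the hydroxyl group and O7 on it. The amino group stays on O7, the hydroxyl group stays on C8, and the bond between the two nitrogens stays as drawn.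

The forecaster reasoned that such a double migration would be costly in itself. At the saddle point both migrating groups should be partly bonded to two carbons at once. The carbon-carbon bond would have to carry partial double-bond character, and each carbon would have to sit between tetrahedral and planar. The forecaster thought the hydroxyl group on C8 and the nitrogen lone pairs should help somewhat, but it judged that they would only trim the cost. It expected the ring contraction on the product side to work against an early transition state. The forecaster inferred a barrier from these points alone. For the geometry, the forecaster expected C2-O7 to be stretched beyond its normal single-bond length. It reasoned that C8-N5 should come out somewhat longer since that bond should be longer and weaker to begin with. The forecaster assumed both forming bonds would have comparable partial lengths and expected a central transition state.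

Now the calculation. Ground rules for the energies: the level is ωB97M-V/def2-TZVP//B3LYP-D3(BJ)/def2-SVP in the gas phase and the energies are given in electronic energy, unless something else is named; a barrier is counted from the minimum at the reactant end of the path. Start with reactant and product: the calculation gives a reaction energy in electronic energy between the minima at the two ends of the path at ωB97M-V/def2-TZVP//B3LYP-D3(BJ)/def2-SVP in the gas phase that comes to 0.0 kcal/mol. The saddle point between them has a single imaginary frequency of 605i cm-1, and the path runs in one stage. How high is it? The climb comes out as a 76.4 kcal/mol barrier in electronic energy above the minimum at the reactant end of the path at ωB97M-V/def2-TZVP//B3LYP-D3(BJ)/def2-SVP in the gas phase. The blind forecast of 48.0 kcal/mol for the barrier in electronic energy above the minimum at the reactant end of the path at ωB97M-V/def2-TZVP//B3LYP-D3(BJ)/def2-SVP in the gas phase came out 28.4 kcal/mol too low.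

On to the geometry, where the reacting atoms form a ring of four atoms at the transition state. What happens to the oxygen on C2? The optimised structure goes from a C2-O7 distance of 1.40 Å at the reactant end of the path to a C2-O7 distance of 1.78 Å at the transition state. The forecast of 1.95 Å for C2-O7 came out 0.17 Å too long. And the nitrogen on C8? That bond goes from a C8-N5 distance of 1.47 Å at the reactant end of the path to a C8-N5 distance of 2.56 Å at the transition state. The forecast of 2.05 Å for C8-N5 came out 0.51 Å too short. On the forming side the same structure has a C2-N5 distance of 2.00 Å and a C8-O7 distance of 2.14 Å. The product end of the path has a C2-N5 distance of 1.44 Å at the product end of the path and a C8-O7 distance of 1.44 Å.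

Next come the electrons, and a convention to keep in mind: bond orders are Wiberg bond orders in the IAO basis and charges are IAO charges, at B3LYP-D3(BJ)/def2-SVP. The forming bonds show a bond order of 0.33 for C2-N5 at the transition state and a bond order of 0.22 for C8-O7. The breaking bonds show a bond order of 0.46 for C2-O7 and a bond order of 0.13 for C8-N5. The atoms of the carbon-nitrogen bond that breaks are worth a look too. N5 goes from a charge of -0.34 e on N5 at the reactant end of the path to a charge of -0.56 e on N5 at the transition state, and C8 goes from a charge of 0.16 e on C8 at the reactant end of the path to a charge of 0.28 e on C8 at the transition state.

Then the motion across the saddle point. Of the stretching of the four forming and breaking bonds in the imaginary mode, C2-O7 makes up 53%. Of the stretching of the four forming and breaking bonds in the imaginary mode, C2-N5 makes up 37%.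

Where along the path does the saddle point stand? Bond by bond, C2-O7 stands at 53% of its change in bond order at the transition state, and C8-N5 stands at 88% of its change in bond order. On the forming side, C2-N5 stands at 33% of its change in bond order, and C8-O7 stands at 21% of its change in bond order. As for the sequence, along the path C2-O7 lags behind C8-N5, and along the path C8-O7 lags behind C2-O7. Over the whole set, on average the four forming and breaking bonds stand at 49% of their change in bond order at the transition state. The step has a synchronicity of 0.70 at the transition state. The blind forecast that the transition state would be central holds: this is a central transition state.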